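What sits on the reacting atoms? In `C[C:5]([CH:4]=[CH2:7])=[CH2:3]` a methyl group stands on C5, next to the methylene end C3, and the other methylene end, C7, is bonded to C4, which carries one hydrogen. In `N#C[C:8](C#N)=[CH2:9]` two cyano groups stand on C8, and C9 is a methylene end. The step to examine is `C[C:5]([CH:4]=[CH2:7])=[CH2:3].N#C[C:8](C#N)=[CH2:9]>>C[C:5]1=[CH:4][CH2:7][CH2:9][C:8](C#N)(C#N)[CH2:3]1`.

The step drawn here, read from left to right, is a Diels-Alder reaction.

Read from the drawing, two bonds form, C7-C9 and C3-C8. C4-C5 rises to a double bond. C7-C4 drops to a single bond, and so do C5-C3 and C9-C8. In `C[C:5]1=[CH:4][CH2:7][CH2:9][C:8](C#N)(C#N)[CH2:3]1` the six-membered ring holds the methyl group on C5 and both cyano groups on C8.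

A sceptic asks about the structures before asking about any barrier. Where do they come from? The saddle point, at which the reacting atoms form a ring of six atoms, and the minima on both sides were optimised at B3LYP-D3(BJ)/def2-SVP; every other level is a single point on those geometries. Three questions stay open. How far does the barrier shift from the geometry's own level to each of the others? Where does it stand at each level? And what separates the two sides of the reaction? Energies are given in electronic energy at B3LYP-D3(BJ)/def2-SVP in the gas phase and a barrier is counted from the separated molecules, unless something else is named.

The shifts come first. Begin with B3LYP/6-31G(d), whose name opens like that of the geometry's own level. Set against B3LYP-D3(BJ)/def2-SVP, B3LYP/6-31G(d)//B3LYP-D3(BJ)/def2-SVP raises the barrier, counted from the separated molecules, by 8.3 kcal/mol; both barriers are in electronic energy in the gas phase. What of the other single point, PBE0-D3(BJ)/def2-TZVP? Set against B3LYP-D3(BJ)/def2-SVP, PBE0-D3(BJ)/def2-TZVP//B3LYP-D3(BJ)/def2-SVP moves the barrier, counted from the separated molecules, by 0.2 kcal/mol: the two values count as about the same; both barriers are in electronic energy in the gas phase.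

A shift leaves open where the barrier itself stands. What are the values? The calculation gives a barrier that comes to 6.4 kcal/mol in electronic energy above the separated molecules at B3LYP-D3(BJ)/def2-SVP in the gas phase. Next in the same order comes a barrier that comes to 14.7 kcal/mol in electronic energy above the separated molecules at B3LYP/6-31G(d)//B3LYP-D3(BJ)/def2-SVP in the gas phase. The remaining single point brings a barrier that comes to 6.6 kcal/mol in electronic energy above the separated molecules at PBE0-D3(BJ)/def2-TZVP//B3LYP-D3(BJ)/def2-SVP in the gas phase.

A barrier says nothing yet about the two ends of the step. What lies between the molecules on the left of the arrow and the product on the right? The computed structures yield a reaction energy of -45.8 kcal/mol in electronic energy between the separate, relaxed molecules of the two sides at B3LYP-D3(BJ)/def2-SVP in the gas phase. Next comes a reaction energy of -38.0 kcal/mol in electronic energy between the separate, relaxed molecules of the two sides at B3LYP/6-31G(d)//B3LYP-D3(BJ)/def2-SVP in the gas phase. Last stands a reaction energy of -51.2 kcal/mol in electronic energy between the separate, relaxed molecules of the two sides at PBE0-D3(BJ)/def2-TZVP//B3LYP-D3(BJ)/def2-SVP in the gas phase.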